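We begin with the bonds, and we put the whole step on the board first: `O=c1c2nccnc2ncn1C[C:6](C[C@@H]1CCCCN1)=[O:5].[RuH:4]1<-2<-3<-4<-5<-6(<-[c]7([cH]2[cH]3[c]6([cH]4[cH]57)C(C)C)C)<-[NH:3](C)CC[O]1>>O=c1c2nccnc2ncn1C[C@@H:6](C[C@@H]1CCCCN1)[OH:5].[Ru:4]<-1<-2<-3<-4<-56(<-[cH]7[cH]5[c]4([cH]1[cH]3[c]72C(C)C)C)[N:3](C)CC[O]6`. In the drawing C6-H4 and O5-H3 form, and Ru4-H4 and N3-H3 break. The step is the reduction of a carbonyl group by a ruthenium hydride and the amine bound beside it. We follow H3 and H4, the atoms that travel. The neural network potential OrbMol v2 produced both energies and geometries.

Now we look at the metal. The ligands of Ru4 at the start include cymene and an amino alkoxide. The aromatic ring holds Ru4 side-on, the alkoxide oxygen and N3 are both bonded to Ru4, and a methyl group sits on N3 beside H3. H4 is bonded to Ru4 as a hydride. The partner carries the carbonyl group O5-C6, and C6 holds a methylene on each side: one leads to a piperidine ring, the other to the ring nitrogen of a pyrazine-fused pyrimidinone. The drawing ends with an alcohol at C6 and with Ru4 carrying N3 as an amide.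

The drawing leaves questions open. Do the partners stay together? Do H3 and H4 travel in step, or does H4 go first? How far has each got at the saddle point? What does the passage cost?

At the start and at the end the two molecules make up one complex. Bond lengths at the start and the end are left out, as too few were checked.

We go to the middle of the path. The hydride still bridges metal and carbon at the transition state, nearer to carbon, while the proton is on the move. C6-H4 measures 1.22 Å at the saddle, and at the transition state Ru4-H4 reads 2.05 Å. O5-H3 comes to 1.49 Å in the transition structure, and N3-H3 is 1.10 Å at the saddle point. The angle Ru4-H4-C6 measures 150° at the saddle point, and the angle N3-H3-O5 measures 168° in the transition structure. O5-C6 is 1.32 Å in the transition structure, and Ru4-N3 comes to 2.12 Å in the transition structure. A stop on the way, at an ion pair in which only the hydride has moved, is not ruled out by this method, and it would mean a second saddle point.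

We turn to the energies. OrbMol v2 approximates ωB97M-V/def2-TZVPD, and a small network trained at that level on like steps corrected its electronic energies. Zero-point energy is left out of the electronic energies, and a hydrogen moves in this step. Barriers are counted from the starting form, as gas-phase electronic energy. We write up an activation barrier of 18.0 kcal/mol. The start is one located arrangement of the partners, in one conformer, which need not be the lowest. Counted from the start, the final form is 2.0 kcal/mol higher, and we write 16.0 kcal/mol for the reverse step beside it. This is a single step of the cycle, from a complex treated as already formed.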